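`O=[N+]([O-])c1cccc([C@H:7]2[CH:3]=[CH:4][CH2:9][S@:1](=O)[O:8]2)c1>>O=[N+]([O-])c1cccc(/[CH:7]=[CH:3]/[CH:4]=[CH2:9])c1.O=[S:1]=[O:8]`

`O=[S@:1]1[CH2:9][CH:4]=[CH:3][C@H:7](C(F)(F)F)[O:8]1>>O=[S:1]=[O:8].FC(F)(F)/[CH:7]=[CH:3]/[CH:4]=[CH2:9]`

Each of the two reactions drawn here, read from left to right, is a retro-hetero-Diels-Alder loss of sulfur dioxide from a sultine to a diene.

What stays the same in both reactions is the ring and what happens to it. In the 3-nitrophenyl member and the trifluoromethyl member alike, the reactant is a six-membered ring of S1, O8, C7, C3, C4 and C9. S1 carries a further oxygen outside the ring and is bonded to O8 and to the methylene carbon C9. C3 and C4 are joined by a double bond. C7 is bonded to O8 and C3, and it bears one hydrogen and the varied group. Both C7 and S1 are stereocentres as drawn. Two bonds break, C9-S1 and C7-O8, and no new bond forms between atoms that were apart. In the remaining links of the ring, C4-C3 drops to a single bond, C9-C4 rises to a double bond, C3-C7 rises to a double bond, and O8-S1 rises to a double bond. The one difference between the members is the group on C7: a 3-nitrophenyl ring, attached through a ring carbon and bearing its nitro group at the meta position, in one, and a trifluoromethyl group in the other. This group sits directly on a reacting atom, one end of the breaking C7-O8 bond. The products are sulfur dioxide, made up of S1, O8 and the outer oxygen, and a diene running from C7 through C3 and C4 to C9. The diene has the varied group at its C7 end, a C3-C7 double bond drawn trans, and C9 as a terminal methylene.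

The barriers are given in electronic energy, all of them at B3LYP-D3(BJ)/def2-SVP; each structure is the one optimised in the gas phase, with the solvent model added by a single-point calculation; either member's barrier starts from the reactant at its lowest located minimum; a gap is called only where it is larger than 1.0 kcal/mol.

In the gas phase one finds a barrier of 15.9 kcal/mol for the 3-nitrophenyl member and of 22.6 kcal/mol for the trifluoromethyl member; the 3-nitrophenyl member's is the lower by 6.7 kcal/mol.

The 3-nitrophenyl member's barrier stands at 15.9 kcal/mol and the trifluoromethyl member's at 22.7 kcal/mol in a conductor-like polarizable continuum model of acetonitrile; the 3-nitrophenyl member's is the lower by 6.8 kcal/mol.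

With the change of medium the 3-nitrophenyl member's barrier moves by 0.0 kcal/mol and the trifluoromethyl member's by +0.1 kcal/mol; with its sign, as the trifluoromethyl member's barrier less the 3-nitrophenyl member's, the gap reads +6.7 kcal/mol and then +6.8 kcal/mol: a move of 0.1 kcal/mol.

Across 240 counted pairs of 221 reactions in this class, a barrier's move has a median size of 0.5 kcal/mol, a gap's move one of 0.3 kcal/mol, and eight of ten gaps move by no more than 0.7 kcal/mol; 117 of the pairs have a gap that is called in the gas phase: in the conductor-like model of acetonitrile the order is kept in 109 of these, turned round in none and too close to call in 8; the count takes in this pair too.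

For a further pair of this class, the gap in the conductor-like model of acetonitrile is estimated as the gap in the gas phase, plus or minus 0.7 kcal/mol in eight cases of ten; a single barrier moves further, though by less than twice as much: 0.5 kcal/mol in the median against 0.3 kcal/mol; the 0.7 kcal/mol comes from the spread of the gaps' moves and says nothing of the error of the continuum model.

This pair's own move of the gap, 0.1 kcal/mol, lies within the 0.7 kcal/mol that covers eight cases of ten; the 3-nitrophenyl member has the lower barrier in the gas phase and in the conductor-like model of acetonitrile alike: the order holds.

How often such an estimate holds was counted on some computed cases of the class; for further cases it may hold less often.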